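Which bonds change in this step, and what barrier does the calculation find for it?

Start with the groups at the reacting atoms, as drawn in `CC(C)=[CH:1][CH2:2][C:5](N)=[O:8]>>CC(C)=[CH:1][O:8][C:5](N)=[CH2:2]`: C5 carries an amino group and a double bond to O8, C2 is a methylene group joined to C5, and C1 is an alkene carbon with one hydrogen, doubly bonded to a carbon that bears two methyl groups.

The steps of its class are taken from two public data sets and computed anew: those in which the same pattern of bonds between the same elements forms, breaks and changes in order.

The reactant is a primary amide, and it is an open chain with no charge drawn on any atom. Its alkene and its amide group are linked through C2. C1 and O8 share no bond in the drawing: they stand three bonds apart, along the path through C2 and C5. Counting the atoms on each side gives the same formula, so the two molecules are isomers.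

Now read the changes from the labels. C1-O8 forms, a new carbon-oxygen bond. C1-C2 breaks, and this is the link between the alkene and the methylene group. C5-C2 rises to a double bond. C5-O8 drops to a single bond. No hydrogen changes its carbon, and the nitrogen keeps its bond to C5 and both of its hydrogens. The two methyl groups and the double bond that C1 has to their carbon stay as drawn.

What is new in the product is an oxygen bridge: O8 links C1, which still bears its hydrogen and its alkene partner, to C5, which bears the amino group and now a terminal methylene group, C2. At the saddle point the reacting atoms C1, C2, C5 and O8 form a ring of four atoms.

Barriers from the minimum at the reactant end of the path, in electronic energy, in the gas phase, on geometries optimised at B3LYP-D3(BJ)/def2-SVP.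

Between M06-2X/def2-TZVP and ωB97M-V/def2-TZVP this step's barrier moves by -0.7 kcal/mol: from 88.5 kcal/mol to 87.8 kcal/mol.

Over 241 steps of the class, computed alike, that change has a median of -0.4 kcal/mol; its middle eight tenths run from -1.3 kcal/mol to +0.7 kcal/mol: this step lies inside that span.

Between M06-2X/def2-TZVP and ωB97M-V/def2-TZVP the class's median move is small, -0.4 kcal/mol: on a next step of this class computed alike it is the allowance that counts: 1.1 kcal/mol around the barrier at M06-2X/def2-TZVP with the median added, as in eight of ten or more of these steps.

This step's own sum, 88.1 kcal/mol, misses its barrier at ωB97M-V/def2-TZVP by 0.3 kcal/mol: within the allowance; with nothing added the two barriers lie 0.7 kcal/mol apart; this step is one of the 241 steps counted.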